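Let us begin with the ring of five reacting atoms at the saddle point of this step, `c1csc([C:2]#[N+:5][O-:6])c1.C1CC1[CH:8]=[CH2:9]>>c1csc([C:2]2=[N:5][O:6][C@H:8](C3CC3)[CH2:9]2)c1`: C2, N5, O6, C8 and C9. The step drawn here, read from left to right, is a 1,3-dipolar cycloaddition of a nitrile oxide to an alkene.

Let us walk round the drawing. On the left, C2 carries the thiophene ring and is triply bonded to N5, and N5 carries O6, with a formal positive charge on N5 and a formal negative charge on O6. The other molecule, `[CH2:9]=[CH:8]C1CC1`, has a cyclopropyl group on C8, and C9 is its methylene end. Two bonds form: C2-C9 closes on one side of the board and O6-C8 on the other. C9-C8 drops to a single bond, and C2-N5 is drawn triple on the left and double on the right. The product, `c1csc([C:2]2=[N:5][O:6][C@H:8](C3CC3)[CH2:9]2)c1`, keeps the thiophene ring on C2 and the cyclopropyl group on C8.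

We locate the saddle point and the minima on both sides by optimisation at B3LYP-D3(BJ)/def2-SVP, and every other level on our board is a single point on those structures. Two questions go up. How high is the barrier at each level? And how many kilocalories separate the levels?

Unless something else is named, an energy here is an electronic energy at B3LYP-D3(BJ)/def2-SVP in the gas phase and a barrier is counted from the separated molecules. The optimisation's own level yields an 8.3 kcal/mol barrier at B3LYP-D3(BJ)/def2-SVP in the gas phase, in electronic energy, above the separated molecules. Now we swap the basis set in a single point, and the climb comes out as a 6.4 kcal/mol barrier at B3LYP-D3(BJ)/6-31G(d)//B3LYP-D3(BJ)/def2-SVP in the gas phase, in electronic energy, above the separated molecules. Next we swap the functional in a single point and keep the basis set, which leaves us with a 12.2 kcal/mol barrier at ωB97X-D/def2-SVP//B3LYP-D3(BJ)/def2-SVP in the gas phase, in electronic energy, above the separated molecules.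

Now the reaction energies, on the same structures, left side against right side. The optimisation's own level yields a -44.6 kcal/mol reaction energy at B3LYP-D3(BJ)/def2-SVP in the gas phase, in electronic energy, between the separate, relaxed molecules of the two sides. The single point with the swapped basis set brings a -48.6 kcal/mol reaction energy at B3LYP-D3(BJ)/6-31G(d)//B3LYP-D3(BJ)/def2-SVP in the gas phase, in electronic energy, between the separate, relaxed molecules of the two sides. The single point with the swapped functional brings a -51.6 kcal/mol reaction energy at ωB97X-D/def2-SVP//B3LYP-D3(BJ)/def2-SVP in the gas phase, in electronic energy, between the separate, relaxed molecules of the two sides.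

Back to the barriers, and we set each single point beside the optimisation's own level, in the same order as before. From B3LYP-D3(BJ)/def2-SVP to B3LYP-D3(BJ)/6-31G(d)//B3LYP-D3(BJ)/def2-SVP the barrier, counted from the separated molecules, falls by 1.9 kcal/mol; both barriers are in electronic energy in the gas phase. Then, for the swapped functional, from B3LYP-D3(BJ)/def2-SVP to ωB97X-D/def2-SVP//B3LYP-D3(BJ)/def2-SVP the barrier, counted from the separated molecules, rises by 3.9 kcal/mol; both barriers are in electronic energy in the gas phase.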